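The diene `Cl[C:9]1=[CH:4]CC[CH:1]=[CH:7]1` is a six-membered ring that carries a chlorine atom on C9, next to the reacting terminus C4, while the other terminus C1 has only a hydrogen and the ring methylene beside it. The partner `[CH2:6]=[CH:5][N+](=O)[O-]` bears a nitro group on C5 and leaves C6 as an unsubstituted methylene end. In the product `O=[N+]([O-])[C@@H:5]1[CH2:6][C@@H:1]2[CH:7]=[C:9](Cl)[C@H:4]1CC2` the new bonds C4-C5 and C1-C6 are formed, C9-C7 rises to a double bond, and C4-C9, C1-C7 and C5-C6 drop to single bonds. The reacting atoms form a ring of six atoms at the saddle point, in the endo arrangement.

The forecaster reasoned that the ring fixes the diene in its reactive shape, so that no conformational price would have to be paid. It thought the nitro group a strong acceptor that should ease the approach, and it expected the chlorine to change the height only slightly. For the reaction energy, the forecaster argued that the trade of two pi bonds for two sigma bonds should release much energy. It expected the bridged skeleton and the lost conjugation of the nitro group to trim that gain.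

A convention is needed at this point: unless something else is named, an energy here is an electronic energy at ωB97M-V/def2-TZVP on geometries from B3LYP-D3(BJ)/def2-SVP in the gas phase, and a barrier is counted from the separated molecules. For this saddle point the calculation finds a barrier of 15.9 kcal/mol in electronic energy above the separated molecules at ωB97M-V/def2-TZVP//B3LYP-D3(BJ)/def2-SVP in the gas phase. On the height of the step, the blind forecast of 15.5 kcal/mol for the barrier in electronic energy above the separated molecules at ωB97M-V/def2-TZVP//B3LYP-D3(BJ)/def2-SVP in the gas phase came out 0.4 kcal/mol too low, which counts as a hit. The two sides of the equation are separated by a reaction energy in electronic energy between the separate, relaxed molecules of the two sides at ωB97M-V/def2-TZVP//B3LYP-D3(BJ)/def2-SVP in the gas phase that comes to -42.9 kcal/mol. The blind forecast of -31.0 kcal/mol for the reaction energy in electronic energy between the separate, relaxed molecules of the two sides at ωB97M-V/def2-TZVP//B3LYP-D3(BJ)/def2-SVP in the gas phase came out 11.9 kcal/mol too high.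

The same saddle point can be quoted in other kinds of energy. With vibrations included, going from electronic energy to electronic energy with zero-point energy at B3LYP-D3(BJ)/def2-SVP in the gas phase raises the barrier, counted from the separated molecules, by 1.9 kcal/mol. For the thermal step, going from electronic energy to enthalpy at B3LYP-D3(BJ)/def2-SVP in the gas phase raises the barrier, counted from the separated molecules, by 1.1 kcal/mol. The optimised structures then yield a barrier of 31.4 kcal/mol in free energy (harmonic, 1 atm) above the separated molecules at ωB97M-V/def2-TZVP//B3LYP-D3(BJ)/def2-SVP in the gas phase. In the treatment of low modes after Grimme, the entropy of each vibration is placed between that of a harmonic oscillator and that of a free rotor, closer to the rotor the softer the vibration, while zero-point energy and enthalpy stay harmonic. With it one obtains a barrier of 31.7 kcal/mol in free energy (low modes after Grimme, 1 atm) above the separated molecules at ωB97M-V/def2-TZVP//B3LYP-D3(BJ)/def2-SVP in the gas phase. A change of standard state leads to a barrier of 29.8 kcal/mol in free energy (low modes after Grimme, 1 M) above the separated molecules at ωB97M-V/def2-TZVP//B3LYP-D3(BJ)/def2-SVP in the gas phase.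

There remains the level of theory: keeping the structures of the saddle point and of the minima on both sides as B3LYP-D3(BJ)/def2-SVP gave them, the barrier in electronic energy above the separated molecules in the gas phase is 8.2 kcal/mol at B3LYP-D3(BJ)/def2-SVP, 6.8 kcal/mol at PBE0-D3(BJ)/def2-SVP, 15.8 kcal/mol at ωB97X-D/6-311+G(d,p) and 15.9 kcal/mol at ωB97M-V/def2-TZVP.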